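`FC(F)(F)/[CH:2]=[CH:4]/[CH:1]=[CH:3]/CCC/[CH:5]=[CH:7]/Cl`

We have two bonds to make, C2-C7 and C3-C5, and the drawing on the board is `FC(F)(F)/[CH:2]=[CH:4]/[CH:1]=[CH:3]/CCC/[CH:5]=[CH:7]/Cl>>FC(F)(F)[C@@H:2]1[CH:4]=[CH:1][C@@H:3]2CCC[C@@H:5]2[C@H:7]1Cl`. As drawn, no bond breaks outright. C2-C4, C1-C3 and C7-C5 each drop to a single bond, and C4-C1 rises to a double bond.

As drawn, from left to right, this step is an intramolecular Diels-Alder reaction.

Let us read the ends of the chain. The trifluoromethyl group stands on C2, the chlorine stands on C7, and three methylene carbons link C3 to C5. On the product side we count a six-membered ring fused to a five-membered ring, and the six-membered ring carries the chlorine, the trifluoromethyl group and a double bond. At the saddle point the ring fusion is cis.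

We have one saddle point on the board, and we want the number that belongs to it. How high is it? From where do we count? And how far does the number move when we keep the structures and change the method?

We need a convention for all of this: here the level is ωB97M-V/def2-TZVP//B3LYP-D3(BJ)/def2-SVP in the gas phase, energies are told in electronic energy and a barrier is measured from the reactant at its lowest located minimum, save where something else is named. On that footing the step carries a barrier of 31.2 kcal/mol above the reactant at its lowest located minimum, in electronic energy at ωB97M-V/def2-TZVP//B3LYP-D3(BJ)/def2-SVP in the gas phase. Now we turn to the other zero, the structure at the start of the path itself, and we arrive at a barrier of 28.9 kcal/mol above the minimum at the reactant end of the path, in electronic energy at ωB97M-V/def2-TZVP//B3LYP-D3(BJ)/def2-SVP in the gas phase.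

Next we keep the geometries and change the method. Level after level on the same structures (the saddle point and the minima on both sides, from B3LYP-D3(BJ)/def2-SVP), the barrier in electronic energy above the reactant at its lowest located minimum in the gas phase reads 25.6 kcal/mol at B3LYP-D3(BJ)/def2-SVP, 33.6 kcal/mol at B3LYP/6-31G(d), 31.2 kcal/mol at M06-2X/def2-TZVP, 34.2 kcal/mol at ωB97X-D/def2-TZVP and 31.2 kcal/mol at ωB97M-V/def2-TZVP. We write the distance of each method from the geometry's own level on the board, one at a time. In electronic energy in the gas phase, the change from B3LYP-D3(BJ)/def2-SVP to B3LYP/6-31G(d)//B3LYP-D3(BJ)/def2-SVP raises the barrier, counted from the reactant at its lowest located minimum, by 8.0 kcal/mol. Next to it, in electronic energy in the gas phase, the change from B3LYP-D3(BJ)/def2-SVP to M06-2X/def2-TZVP//B3LYP-D3(BJ)/def2-SVP raises the barrier, counted from the reactant at its lowest located minimum, by 5.6 kcal/mol. And in electronic energy in the gas phase, the change from B3LYP-D3(BJ)/def2-SVP to ωB97X-D/def2-TZVP//B3LYP-D3(BJ)/def2-SVP raises the barrier, counted from the reactant at its lowest located minimum, by 8.6 kcal/mol.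

Where does the step lead? The step has a -40.6 kcal/mol reaction energy between the minima at the two ends of the path, in electronic energy at ωB97M-V/def2-TZVP//B3LYP-D3(BJ)/def2-SVP in the gas phase. The calculation also finds a -37.1 kcal/mol reaction energy between the minima at the two ends of the path, in electronic energy at B3LYP-D3(BJ)/def2-SVP in the gas phase.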